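A: Which bonds form and break in `Cc1ccccc1NC(=S)N/N=C/c1cc2ccc[c:4]([Br:1])c2nc1Cl.[Cu:2]<-1([N:3]2CCCC2=O)<-[n]2c(-c3cccc[n]31)cccc2>>[Cu:2]<-1([N:3]2C(=O)CCC2)(<-[n]2ccccc2-c2cccc[n]12)([Br:1])[c:4]1cccc2c1nc(Cl)c(c2)/C=N/NC(=S)Nc1c(cccc1)C`?

B: In the drawing Cu2-C4 and Cu2-Br1 form, and C4-Br1 breaks. In the drawing an arrow marks a bond for which the ligand gives both electrons.

A: What sits on the metal, and what lies beside it?

B: At the start Cu2 carries bipyridine and a deprotonated pyrrolidinone. Br1 sits on C4 of a quinoline that also carries a chlorine and, on the neighbouring ring carbon, a thiosemicarbazone arm with a methylphenyl end. The two molecules form one complex at the start, and at the start the aryl halide lies beside the complex and is not bound to Cu2, so the barrier holds its whole approach.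

A: What kind of step is this?

B: The step is the cleavage of an aryl-halogen bond at a neutral copper complex, an oxidative addition. The complex was taken as a singlet throughout. Behind structures and energies stands a neural network potential named OrbMol v2.

A: What did the blind forecast rest on?

B: The forecaster had the drawing, the kind of step, the method and a note on the starting form, but no number. The forecaster reasoned that the two neutral pyridine-type nitrogens and the anionic lactam nitrogen N3 pushed density onto Cu2, which favoured donation into the carbon-bromine antibonding orbital. It judged that the metal resisted giving up its filled shell and that the crowded, five-coordinate product demanded a substantial barrier and an uphill step. It reasoned that the electron-poor quinoline, with its chlorine and hydrazone arm, lowered the acceptor orbital at C4 and helped moderately, while the peri position added a modest steric cost. It expected the acidic hydrogens of the thiosemicarbazone arm to reach the lactam oxygen or nitrogen in the starting minimum, deepening the reference state and raising both energies somewhat. From the uphill step, the forecaster inferred a rather late saddle point with a three-centre geometry, Cu2-C4 almost formed and C4-Br1 well stretched.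

A: What did the calculation give for the bonds?

B: C4-Br1 stands at 2.22 Å at the saddle, against 1.88 Å in the reactant form and 2.92 Å in the product form. At the saddle point Cu2-C4 is 2.03 Å, in the product form 1.88 Å. Cu2-Br1 runs from 2.36 Å at the saddle point to 2.33 Å in the product form. Cu2-N3 is 1.96 Å at the saddle point and 1.90 Å in the product form. At the transition state the angle C4-Cu2-Br1 is 60°, in the product form 87°, and the angle N3-Cu2-C4 is 96° at the saddle point and 85° in the product form.

A: How did the forecast fare on those bonds?

B: The guess for C4-Br1 in the transition state, 2.12 Å, proved 0.10 Å too short, and the forecast of 1.99 Å for Cu2-C4 at the saddle was 0.04 Å too short.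

A: And the energies?

B: OrbMol v2 approximates ωB97M-V/def2-TZVPD; a small network taught at that level on similar steps corrected its electronic energies. The electronic energies hold no zero-point energy. Barriers are counted from the starting minimum, in gas-phase electronic energy. The step climbs over a 21.9 kcal/mol barrier. Just one starting arrangement and conformer of the partners was followed. The step ends 15.5 kcal/mol above its start, and the product form sits behind a return barrier of 6.4 kcal/mol.

A: How did the forecast fare on those?

B: The guess of 28.0 kcal/mol for the barrier proved 6.1 kcal/mol too high. For the end minus the start the guess was 12.0 kcal/mol, 3.5 kcal/mol too low.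

A: What about the rest of the cycle?

B: Just this one step of the cycle was calculated. At the end of this step one nitrogen of the chelating ligand is held only loosely by copper.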